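When `[S-][N+]#Cc1ccccc1` meets `C=CCOC`, which end of the one joins which end of the other, and how high is the barrier each way?

Start with what the drawings show. In `c1ccc([C:5]#[N+:9][S-:3])cc1` the chain runs from S3 through N9 to C5, and the phenyl ring sits on C5. S3 carries the formal negative charge and has no other substituent, while N9 carries the formal positive charge. In `COC[CH:7]=[CH2:4]` the double bond joins C7 to C4. C7 carries the methoxymethyl group, and C4 is a bare methylene end. Each partner thus offers two ends, and two pairings are open.

Take the first pairing, drawn as `c1ccc([C:5]#[N+:9][S-:3])cc1.COC[CH:7]=[CH2:4]>>COC[C@@H:7]1[S:3][N:9]=[C:5](c2ccccc2)[CH2:4]1`. Here C5-C4 forms and S3-C7 forms, which gives the substituted carbon at sulfur path and the product `COC[C@H:7]1[CH2:4][C:5](c2ccccc2)=[N:9][S:3]1`. The methoxymethyl group then stands on the ring carbon bonded to S3, and the methylene lies between that carbon and C5.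

The second pairing is `c1ccc([C:5]#[N+:9][S-:3])cc1.COC[CH:7]=[CH2:4]>>COC[C@H:7]1[C:5](c2ccccc2)=[N:9][S:3][CH2:4]1`. Here C5-C7 forms and S3-C4 forms, which gives the substituted carbon at carbon path and the product `COC[C@@H:7]1[CH2:4][S:3][N:9]=[C:5]1c1ccccc1`. The methoxymethyl group now stands on the ring carbon bonded to C5, and the methylene is bonded to S3.

Each path forms two bonds, and each product holds a five-membered ring. In both paths the carbon-carbon double bond C4-C7 drops to a single bond, the triple bond C5-N9 drops to a double bond, and N9 stays bonded to S3 and to C5.

What can one reason from these drawings alone? The forecaster reasoned that C5 would be the encumbered end of the linear molecule, flanked by its phenyl ring. The forecaster thought that S3 would accept a substituted partner easily. The forecaster expected that joining C5 to C7 would place the phenyl and methoxymethyl groups on adjacent ring atoms and would burden the transition state. The forecaster reasoned that the filled orbital of the alkene should have its larger lobe on C4. The forecaster reasoned that C5 should be the most electrophilic site in the empty orbital of the linear molecule. The forecaster argued that the best orbital match would join C5 to C4 and would leave S3 to close onto C7. The forecaster judged that the methoxymethyl group would be only a weak donor through its methylene. The forecaster expected that the substituted carbon at sulfur path would have the lower barrier.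

What follows is electronic energy at ωB97M-V/def2-TZVP on geometries from B3LYP-D3(BJ)/def2-SVP in the gas phase, with each barrier counted from the separated molecules, wherever nothing else is named. The blind forecast that the substituted carbon at sulfur path would have the lower barrier does not hold: the barrier in electronic energy above the separated molecules at ωB97M-V/def2-TZVP//B3LYP-D3(BJ)/def2-SVP in the gas phase on the substituted carbon at carbon path, 9.2 kcal/mol, and that on the substituted carbon at sulfur path, 9.1 kcal/mol, are about the same.

Now follow the two new bonds of each path up to the saddle point. By bond order is meant the Wiberg bond order in the IAO basis, by charge the IAO charge, at B3LYP-D3(BJ)/def2-SVP. The transition state is early in both paths. Take the pairing of C5 with the bare methylene end: C5-C4 stands at 27% of its change in bond order at the transition state of the substituted carbon at sulfur path, and S3-C7 stands at 23% of its change in bond order. In the second pairing, C5-C7 stands at 30% of its change in bond order at the transition state of the substituted carbon at carbon path, and S3-C4 stands at 29% of its change in bond order.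

Set the two barriers side by side. The barrier in electronic energy above the separated molecules at ωB97M-V/def2-TZVP//B3LYP-D3(BJ)/def2-SVP in the gas phase of the substituted carbon at sulfur path and that of the substituted carbon at carbon path lie 0.1 kcal/mol apart, which counts as about the same. The substituted carbon at sulfur path and the substituted carbon at carbon path lie too close to name a winner. One more pair of barriers belongs here. The barrier in electronic energy above the separated molecules at B3LYP-D3(BJ)/def2-SVP in the gas phase on the substituted carbon at carbon path, 4.4 kcal/mol, and that on the substituted carbon at sulfur path, 4.7 kcal/mol, are about the same.

The charges come next, beginning at the phenyl-bearing carbon. The charge on C5 at the transition state of the substituted carbon at carbon path, 0.11 e, and that at the transition state of the substituted carbon at sulfur path, 0.11 e, are about the same. The sulfur and the two former alkene carbons show S3 with a charge of 0.04 e at the transition state of the substituted carbon at carbon path, C7 with a charge of -0.18 e and C4 with a charge of -0.28 e. On the rival path, those three atoms show S3 with a charge of 0.02 e at the transition state of the substituted carbon at sulfur path, C4 with a charge of -0.31 e and C7 with a charge of -0.14 e.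

That leaves the far side of each path, the two rings themselves. The reaction energy in electronic energy between the separate, relaxed molecules of the two sides at ωB97M-V/def2-TZVP//B3LYP-D3(BJ)/def2-SVP in the gas phase on the substituted carbon at carbon path, -53.4 kcal/mol, is higher than that on the substituted carbon at sulfur path, -54.7 kcal/mol.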